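Which bonds have to be made and broken in `C/[N+:7]([CH2-:3])=[CH:5]/[C:8](C)=O.COC[C:2]#[C:6]C>>COC[C:2]1=[C:6](C)[C@H:5]([C:8](C)=O)[N:7](C)[CH2:3]1`, and how high is its barrier?

Start with the labels: C5-C6 and C3-C2 have to be made, and none has to break. The step drawn here, read from left to right, is a 1,3-dipolar cycloaddition of an azomethine ylide to an alkyne.

In the ylide, N7 carries a positive formal charge and a methyl group, and it is bonded to two further carbons. One is C3, a methylene end with a negative formal charge, singly bonded to N7. The other is C5, doubly bonded to N7; it bears one hydrogen and an acetyl group whose carbonyl carbon is C8. The alkyne has its triple bond between C2 and C6, with a methoxymethyl group on C2 and a methyl group on C6, and neither carbon bears a hydrogen.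

In the product, the two new bonds close a five-membered ring of N7, C3, C2, C6 and C5. C6-C2 drops to a double bond inside that ring. N7 is now neutral, with three single bonds, and C5 is a stereocentre with the configuration as drawn.

In this class two molecules meet at the saddle point; level, geometries and harmonic frequencies: B3LYP-D3(BJ)/def2-SVP; ideal gases, 298.15 K, 1 atm each; barriers count from the separated molecules. From electronic to Gibbs free energy a barrier adds three changes: zero-point energy, thermal enthalpy, and entropy times minus the temperature. This step's barrier goes from 3.2 kcal/mol in electronic energy to 18.1 kcal/mol in free energy: by +14.9 kcal/mol. Taken alone the entropy term amounts to +14.3 kcal/mol; joining two freely moving molecules into one unit at the saddle point trades translation and rotation for vibration. The class is counted over 209 steps: their median correction is +13.2 kcal/mol, and four in five of them fall between +11.9 kcal/mol and +15.4 kcal/mol; the step told here lies inside that range. The electronic barrier of a further step, raised by 13.2 kcal/mol, estimates the barrier in free energy; the margin, 2.2 kcal/mol, was enough for at least four in five counted steps. Checked on this step itself: 16.4 kcal/mol from the rule, 18.1 kcal/mol from the calculation, a distance of 1.7 kcal/mol, inside the margin.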